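The bonds to be made and broken go by the atom labels of this drawing: `COC(OC)[C:9](=[CH2:3])[CH2:6][O:4][C:8]#[N:1]>>COC(OC)[C:9]([CH2:3][N:1]=[C:8]=[O:4])=[CH2:6]`. The reactant is an open chain with no ring in it. C3 is a terminal methylene carbon, double-bonded to C9, and C9 is singly bonded to a second methylene carbon, C6. C6 carries O4, and O4 carries C8, which is triple-bonded to N1: a cyano group sitting on oxygen. The third substituent on C9 is a carbon with one hydrogen and two methoxy groups. N1 and C3 are the two ends of the chain of six atoms N1, C8, O4, C6, C9 and C3, and in this one step those six atoms form a ring at the transition state. N1-C3 forms and O4-C6 breaks. Around the ring, C9-C3 drops to a single bond and C6-C9 rises to a double bond, leaving C6 as the new terminal methylene on C9. N1-C8 drops to a double bond and C8-O4 rises to a double bond. C3 now bears nitrogen, and that nitrogen, C8 and the oxygen stand in a row as an isocyanate group. This reaction's class has a card (the numbers of one class's reactions, counted together), which rests on 34 reactions of our own computing; each is, as drawn, a [3,3]-sigmatropic rearrangement of an allylic cyanate or thiocyanate to an isocyanate or isothiocyanate; they all start from an allyl cyanate. The card's members are told apart by the group on the middle allyl carbon of the cyanate; no other drawn feature differs among them. At ωB97M-V/def2-TZVP//B3LYP-D3(BJ)/def2-SVP in the gas phase, all energies are electronic; a barrier counts from the minimum at the reactant end of the path. On the card the middle eight tenths of the barriers run from 18.8 kcal/mol to 23.4 kcal/mol, around a median of 20.0 kcal/mol. As an estimate for a member left out, the median of the others has a mean absolute error of 1.3 kcal/mol; for 79% of the members it lies within two kcal/mol. Without this reaction in the count the card's median, its estimate, is 20.1 kcal/mol. 18.9 kcal/mol is the barrier from this reaction's own calculation. The range of eight in ten of the card's barriers has this one at its lower edge, within 0.1 kcal/mol of that end. The estimate missed by 1.2 kcal/mol, too high; that is about as large as the card's mean error of 1.3 kcal/mol. At the saddle point, in eight of ten of the card's reactions N1-C3 measures between 2.33 Å and 2.44 Å; the card's estimate is 2.41 Å, the calculated length 2.41 Å; in eight of ten of the card's reactions O4-C6 measures between 1.97 Å and 2.07 Å; the card's estimate is 2.02 Å, the calculated length 2.00 Å.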